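The same two molecules stand at the start of both paths, `C/[C:9](C1OCCO1)=[S+:8]\[O-:3]` and `C[C:1]#[CH:7]`, and what differs between the paths is which alkyne carbon goes to which end of the sulfur-containing molecule. In that molecule C9 bears a methyl group and a five-membered ring with two oxygen atoms. C9 is double-bonded to S8, and S8 is joined to O3; S8 carries a formal positive charge and O3 a formal negative charge. The alkyne has two distinct ends: C1 bears a methyl group and C7 bears a hydrogen atom. The substituted carbon of the alkyne is therefore C1.

The chain of C9, S8 and O3 offers two termini, C9 and O3, and each alkyne carbon can bond to one of them. Either way a five-membered ring closes, made of C9, S8, O3, C1 and C7. On the substituted carbon at oxygen path, C9-C7 forms and O3-C1 forms, as in `C/[C:9](C1OCCO1)=[S+:8]\[O-:3].C[C:1]#[CH:7]>>C[C@@:9]1(C2OCCO2)[S:8][O:3][C:1](C)=[CH:7]1`, and the product is `C[C:1]1=[CH:7][C@:9](C)(C2OCCO2)[S:8][O:3]1`. On the substituted carbon at carbon path the pairing is crossed: C9-C1 forms and O3-C7 forms, as in `C/[C:9](C1OCCO1)=[S+:8]\[O-:3].C[C:1]#[CH:7]>>C[C@:9]1(C2OCCO2)[S:8][O:3][CH:7]=[C:1]1C`, and the product is `C[C:1]1=[CH:7][O:3][S:8][C@:9]1(C)C1OCCO1`. On both paths C9-S8 drops to a single bond, and the triple bond of the alkyne is left as a double bond inside the ring. The two products are isomers, with the methyl-bearing ring carbon bonded to O3 in one and to C9 in the other.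

Three things are open. How far have the new bonds come at each transition state? How high is the barrier on each path? And in what do the two transition states differ?

On both paths the reacting atoms form a ring of five atoms at the transition state. The geometry comes before any energy. Starting from the pairing of C7 with C9, the optimised structure has lengths of 2.12 Å for C9-C7 and 2.31 Å for O3-C1 at the transition state of the substituted carbon at oxygen path. How far have these two bonds come? For this question, by bond order is meant the Wiberg bond order in the IAO basis, at B3LYP-D3(BJ)/def2-SVP. On average the two forming bonds stand at 31% of their change in bond order at the transition state of the substituted carbon at oxygen path. The crossed pairing comes next, and its saddle point has lengths of 2.24 Å for C9-C1 and 2.12 Å for O3-C7 at the transition state of the substituted carbon at carbon path. In bond order, on average the two forming bonds stand at 32% of their change in bond order.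

How high do the two transition states lie? Unless something else is named, an energy here is an electronic energy at ωB97M-V/def2-TZVP on geometries from B3LYP-D3(BJ)/def2-SVP in the gas phase, and a barrier is counted from the separated molecules. On that footing, from the substituted carbon at carbon path to the substituted carbon at oxygen path the barrier in electronic energy above the separated molecules at ωB97M-V/def2-TZVP//B3LYP-D3(BJ)/def2-SVP in the gas phase goes down by 3.3 kcal/mol, from 27.3 kcal/mol to 24.0 kcal/mol. The substituted carbon at oxygen path is favoured over the substituted carbon at carbon path, of the paths computed.

What sets the two saddle points apart? The share of bonding already made is one place to look. The mean share of their change in bond order that the two forming bonds have made at the transition state of the substituted carbon at carbon path, 32%, and that at the transition state of the substituted carbon at oxygen path, 31%, are about the same. A second place is how evenly the two new bonds have grown on each path. The synchronicity at the transition state of the substituted carbon at carbon path, 0.94, is larger than that at the transition state of the substituted carbon at oxygen path, 0.75. On the substituted carbon at oxygen path, which of the two new bonds has come further? At the transition state of the substituted carbon at oxygen path, O3-C1 is less advanced than C9-C7. Where along the reaction do the saddle points stand? The transition state is early in both paths.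

Then the products. Both hold the same five ring atoms, and they differ in the position of the methyl group from the alkyne. How do the two reaction energies stand to each other? The reaction energy in electronic energy between the separate, relaxed molecules of the two sides at ωB97M-V/def2-TZVP//B3LYP-D3(BJ)/def2-SVP in the gas phase on the substituted carbon at carbon path, -49.9 kcal/mol, is higher than that on the substituted carbon at oxygen path, -53.5 kcal/mol. Last comes the pair of barriers from the method of the geometries: the barrier in electronic energy above the separated molecules at B3LYP-D3(BJ)/def2-SVP in the gas phase on the substituted carbon at oxygen path, 13.9 kcal/mol, is lower than that on the substituted carbon at carbon path, 16.6 kcal/mol.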